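Question: for the rearrangement `C[C:6]1=[C:9](C)C[O:8][C:3](=O)O1>>C[C:6]1([C:9]2(C)C[O:8]2)O[C:3]1=O`, how far does the computed barrier differ from one level of theory to another?

Answer. Two bonds have to be made: C3-C6 forms and C9-O8 forms. One bond has to go: C3-O8 breaks. C6-C9, drawn double in the reactant, drops to a single bond. The reactant `C[C:9]1=[C:6](C)O[C:3](=O)[O:8]C1` is a six-membered cyclic carbonate. C3 is its carbonyl carbon, held between two ring oxygens; one of these is O8, the other is the oxygen bonded to C6. C6 and C9 are the two methyl-bearing alkene carbons, and a methylene group links C9 to O8.

Reading the changes onto this skeleton gives the product `C[C:9]1([C:6]2(C)O[C:3]2=O)C[O:8]1`. C3 gives up O8 and takes C6 as its new partner, while it keeps its carbonyl oxygen and the oxygen that is already bonded to C6. These three atoms, C6, C3 and that oxygen, then make up a three-membered lactone ring. O8, released from C3, stays on its methylene carbon and attaches to C9, so a three-membered cyclic ether closes as well. The two small rings are joined through the C6-C9 single bond. At the saddle point the reacting atoms C3, C6, C9 and O8 form a ring of four atoms.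

The saddle point and the minima on both sides of it were optimised at B3LYP-D3(BJ)/def2-SVP in the gas phase; every other level enters as a single point on those geometries. What is open is this. What does the dispersion term do to the barrier? What does each of the other levels do to it? How high is the barrier at each level?

As to the convention of the energies, barriers are counted from the minimum at the reactant end of the path; unless something else is named they are given in electronic energy, in the gas phase, at B3LYP-D3(BJ)/def2-SVP.

The dispersion term comes first: at B3LYP-D3(BJ)/def2-SVP, in electronic energy, the D3(BJ) dispersion term moves the barrier, counted from the minimum at the reactant end of the path, by 0.3 kcal/mol, which counts as about the same. Next comes the change to another level with another basis set: going from B3LYP-D3(BJ)/def2-SVP to M06-2X/def2-TZVP//B3LYP-D3(BJ)/def2-SVP, in electronic energy in the gas phase, raises the barrier, counted from the minimum at the reactant end of the path, by 3.7 kcal/mol. For the remaining level, going from B3LYP-D3(BJ)/def2-SVP to ωB97M-V/def2-TZVP//B3LYP-D3(BJ)/def2-SVP, in electronic energy in the gas phase, moves the barrier, counted from the minimum at the reactant end of the path, by 0.6 kcal/mol, which counts as about the same.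

Now the barriers themselves, level by level: on the geometries optimised at B3LYP-D3(BJ)/def2-SVP, the saddle point's and those of the minima on both sides, the barrier in electronic energy above the minimum at the reactant end of the path in the gas phase comes to 92.9 kcal/mol at B3LYP-D3(BJ)/def2-SVP, 93.2 kcal/mol at B3LYP/def2-SVP, 96.6 kcal/mol at M06-2X/def2-TZVP and 92.3 kcal/mol at ωB97M-V/def2-TZVP.

The energy of the product minimum relative to the reactant minimum is treated in the same order. At the geometry's own level the calculation finds a 48.8 kcal/mol reaction energy in electronic energy between the minima at the two ends of the path at B3LYP-D3(BJ)/def2-SVP in the gas phase. Leaving out the dispersion term yields a 48.6 kcal/mol reaction energy in electronic energy between the minima at the two ends of the path at B3LYP/def2-SVP//B3LYP-D3(BJ)/def2-SVP in the gas phase. The third entry is a 44.1 kcal/mol reaction energy in electronic energy between the minima at the two ends of the path at M06-2X/def2-TZVP//B3LYP-D3(BJ)/def2-SVP in the gas phase. The fourth is a 43.8 kcal/mol reaction energy in electronic energy between the minima at the two ends of the path at ωB97M-V/def2-TZVP//B3LYP-D3(BJ)/def2-SVP in the gas phase.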